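`c1cc([N+:4]([CH-:8][CH:9]=[CH2:7])=[CH2:6])co1`

Which bonds have to be made and broken, and among which of the atoms N4, C6, C7, C8 and C9, in `c1cc([N+:4]([CH-:8][CH:9]=[CH2:7])=[CH2:6])co1>>c1cc([N:4]2[CH:8]=[CH:9][CH2:7][CH2:6]2)co1`? The step drawn here, read from left to right, is a 1,5-electrocyclisation of a C-vinyl azomethine ylide.

How many bonds are made, and how many broken? One new bond forms, C6-C7, and it joins the two methylene ends of the reactant. No bond is drawn as broken. The other three changes are changes of order: C8-C9 rises to a double bond, N4-C6 drops to a single bond, and C9-C7 drops to a single bond.

What does the reactant carry at these atoms? N4 bears the formal positive charge and three partners: C6 through a double bond, C8 through a single bond, and a furan ring, joined through a ring carbon that has no bond to the ring oxygen. C8 bears the formal negative charge and one hydrogen, and a single bond joins it to C9. C9 bears one hydrogen, and a double bond joins it to C7. The atoms C6, N4, C8, C9 and C7 make an open chain of five.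

Does anything beyond hydrogen sit on the four carbons of that chain? Each of them bears hydrogen alone, two on C6 and C7, one on C8 and C9. The furan ring stands on N4.

What is new in the product? A five-membered ring closes through C6-C7, with N4 as its one nitrogen and C8-C9 as its one double bond. The formal charges are gone, and N4 is a neutral ring nitrogen bearing the furan ring.

Gas phase, electronic energies, barriers from the reactant at its lowest located minimum; the geometries come from B3LYP-D3(BJ)/def2-SVP. -1.7 kcal/mol: by so much this step's barrier moves from M06-2X/def2-TZVP, 8.7 kcal/mol, to ωB97M-V/def2-TZVP, 7.0 kcal/mol. Of its class 93 steps are computed alike: for them that move has a median of -1.6 kcal/mol, and eight of ten lie between -2.4 kcal/mol and -1.4 kcal/mol: this step lies inside that span. The barrier at M06-2X/def2-TZVP with the class's median added came within 0.8 kcal/mol of the barrier at ωB97M-V/def2-TZVP in eight of ten or more of these steps: allow for as much on a next step of the class. This step's own sum, 7.1 kcal/mol, misses its barrier at ωB97M-V/def2-TZVP by 0.1 kcal/mol: within the allowance; taken as it is, the barrier at M06-2X/def2-TZVP misses that at ωB97M-V/def2-TZVP by 1.7 kcal/mol; this step is one of the 93 steps counted.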